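`CC[C:3]1=[C:7](C)[O:8][C:5](=[O:4])[C:10]1=[O:2]`

A: Look at the ring first. It has five atoms: C3, C7, O8, C5 and C10. C5 carries the exocyclic oxygen O4 and is bound to the ring oxygen O8 on one side and to C10 on the other. C10 carries O2, its neighbour C3 carries an ethyl group, and C7 carries a methyl group and is bound to O8.

B: And the reaction as drawn?

A: It is `CC[C:3]1=[C:7](C)[O:8][C:5](=[O:4])[C:10]1=[O:2]>>CC[C:3]([C:7](C)=[O:8])=[C:10]=[O:2].[C-:5]#[O+:4]`.

A: As drawn, from left to right, this step is a loss of carbon monoxide from a furan-2,3-dione to an alpha-oxoketene.

B: Which bonds change?

A: O8-C5 and C5-C10 both break, so C5 leaves with O4 as carbon monoxide. C3-C7 drops to a single bond, while O8-C7 and C10-C3 each rise to a double bond and C5-O4 rises to a triple bond.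

B: What would one expect from the structures alone?

A: The forecaster reasoned that C5-C10 joined two electron-poor carbonyl carbons and should be intrinsically weak. It thought that O8-C5 should stretch later, with O8 becoming a carbonyl oxygen as C7 gave up its ring double bond. So C5-C10 was expected to lengthen well ahead of O8-C5. The whole motion was expected to run in one concerted stage with no hidden intermediate. The forecaster reasoned that a mildly exothermic step should place the transition state near the middle of the path.

B: Then to the calculation. What are its terms?

A: What follows is electronic energy at B3LYP-D3(BJ)/def2-SVP in the gas phase wherever nothing else is named, with each barrier counted from the minimum at the reactant end of the path. Also, the charges are IAO charges and the bond orders are of Wiberg's kind, in the IAO basis.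

B: Take O8-C5 and C5-C10. Where do they stand at the first point of the stretch?

A: 1% into the stretch of the path in which the bonds change, the electronic energy at B3LYP-D3(BJ)/def2-SVP in the gas phase stands at 5.4 kcal/mol above the minimum at the reactant end of the path; O8-C5 is 1.45 Å long (bond order 0.91), C5-C10 is 1.63 Å long (0.83).

B: Do the two bonds change together or one after the other?

A: O8-C5 reaches half of its change at 26% of the stretch of the path in which the bonds change. C5-C10 reaches half of its change at 42% of that stretch. The blind forecast that C5-C10 would change before O8-C5 along the path does not hold: along the path C5-C10 lags behind O8-C5.

B: Where does the transition state lie?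

A: The transition state lies at 52% of the stretch of the path in which the bonds change. The blind forecast that the transition state would be central does not hold: judged by how far the bond changes have come, the transition state is late.

B: How high does it stand?

A: The calculation finds a barrier in electronic energy above the minimum at the reactant end of the path at B3LYP-D3(BJ)/def2-SVP in the gas phase that comes to 32.1 kcal/mol. Beside it stands a barrier in electronic energy above the minimum at the reactant end of the path at ωB97M-V/def2-TZVP//B3LYP-D3(BJ)/def2-SVP in the gas phase that comes to 31.7 kcal/mol. The blind forecast of 32.0 kcal/mol for the barrier in electronic energy above the minimum at the reactant end of the path at B3LYP-D3(BJ)/def2-SVP in the gas phase came out 0.1 kcal/mol too low, which counts as a hit.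

B: And the shape of the path?

A: The blind forecast that the path would run in one stage holds: the path runs in one stage.

B: What of O8-C5 and C5-C10 at the close of the stretch?

A: 100% into the stretch of the path in which the bonds change, the electronic energy at B3LYP-D3(BJ)/def2-SVP in the gas phase stands at 27.9 kcal/mol above the minimum at the reactant end of the path; O8-C5 is 2.50 Å long (bond order 0.07), C5-C10 is 2.72 Å long (0.04). The point at 100% of that stretch is not the path's end: its energy stands 5.5 kcal/mol above the minimum at the product end of the path. The step closes with a 22.4 kcal/mol reaction energy in electronic energy between the minima at the two ends of the path at B3LYP-D3(BJ)/def2-SVP in the gas phase. The forecaster's guess that the step would be mildly exothermic does not hold at this level: the step is uphill.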